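`FC(F)(F)O[C:6]1=[C:4](F)[C:2](=[O:7])[C:1](=[O:10])[O:8]1>>[O+:10]#[C-:1].FC(F)(F)O[C:6](=[O:8])[C:4](F)=[C:2]=[O:7]`

`Fc1ccc([C:6]2=[C:4](F)[C:2](=[O:7])[C:1](=[O:10])[O:8]2)cc1>>[O+:10]#[C-:1].Fc1ccc([C:6](=[O:8])[C:4](F)=[C:2]=[O:7])cc1`

Each of the two reactions drawn here, read from left to right, is a loss of carbon monoxide from a furan-2,3-dione to an alpha-oxoketene.

Single change between the two: the group on C6. In the trifluoromethoxy member, an oxygen links C6 to a carbon bearing three fluorines; in the 4-fluorophenyl member, C6 is bonded directly to a benzene ring with a fluorine on the ring carbon opposite. The rest of the drawing is shared. Each reactant is a five-membered ring of C1, C2, C4, C6 and O8, with O8 as the one ring oxygen. C1 carries O10 as a carbonyl, C2 carries O7 as a carbonyl, C4 carries a fluorine, and a double bond joins C4 to C6.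

In both reactions two bonds break, O8-C1 and C1-C2, and no new bond forms between atoms that were apart. That cuts C1 out of the ring, and C1 leaves with O10 as carbon monoxide. In the open chain left behind, O8-C6 rises to a double bond, C4-C6 drops to a single bond, and C2-C4 rises to a double bond; in the carbon monoxide, C1-O10 rises to a triple bond. The changed group sits on C6, which is an end of neither breaking bond; C6 is next to O8, an end of O8-C1. The second product is a ketene: C2 is double-bonded to O7 and to C4, and C4 keeps its fluorine and is joined to C6, now a carbonyl carbon holding O8 and the group.

The zero of both barriers is the reactant at its lowest located minimum; both levels use one set of geometries, optimised at B3LYP-D3(BJ)/def2-SVP; two barriers that lie 1.0 kcal/mol or less apart count as too close to call; every barrier below is an electronic energy in the gas phase.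

The trifluoromethoxy member's barrier stands at 19.1 kcal/mol and the 4-fluorophenyl member's at 35.9 kcal/mol at B3LYP-D3(BJ)/def2-SVP; between the two lies a gap of 16.8 kcal/mol, the trifluoromethoxy member being the lower.

At ωB97M-V/def2-TZVP the barrier is 17.6 kcal/mol for the trifluoromethoxy member and 33.2 kcal/mol for the 4-fluorophenyl member; the gap is 15.6 kcal/mol, and the lower barrier is the trifluoromethoxy member's.

Going from B3LYP-D3(BJ)/def2-SVP to ωB97M-V/def2-TZVP, the barrier of the trifluoromethoxy member moves by -1.5 kcal/mol, that of the 4-fluorophenyl member by -2.7 kcal/mol; the gap, the 4-fluorophenyl member's barrier less the trifluoromethoxy member's, goes from +16.8 kcal/mol to +15.6 kcal/mol: a move of 1.2 kcal/mol.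

Over 391 counted pairs, made of 284 reactions of this class, a barrier's move has a median size of 0.7 kcal/mol, a gap's move one of 0.5 kcal/mol, and eight of ten gaps move by no more than 1.9 kcal/mol; of the 226 pairs whose gap is called at B3LYP-D3(BJ)/def2-SVP, the order at ωB97M-V/def2-TZVP is the same in 198, the reverse in 2 and too close to call in 26; this pair is one of those counted.

With a further pair of the class in view, the gap at B3LYP-D3(BJ)/def2-SVP carries over to ωB97M-V/def2-TZVP as it is, within 1.9 kcal/mol in eight cases of ten; a single barrier moves further, though by less than twice as much: 0.7 kcal/mol in the median against 0.5 kcal/mol; these numbers leave aside how near either level comes to the truth.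

Here the gap moves by 1.2 kcal/mol, which is within the allowance of 1.9 kcal/mol; the pair's order holds: the trifluoromethoxy member has the lower barrier at B3LYP-D3(BJ)/def2-SVP and at ωB97M-V/def2-TZVP.

How often such an estimate holds was counted on some computed cases of the class; for further cases it may hold less often.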